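`COC[C:2]1([C:8](=O)[N:7]=[N+:9]=[N-:3])CC1>>COC[C:2]1([N:7]=[C:8]=O)CC1.[N:9]#[N:3]`

`O=[C:8]([N:7]=[N+:9]=[N-:3])[C:2]1(c2cccc(Cl)c2)CC1>>[N:3]#[N:9].O=[C:8]=[N:7][C:2]1(c2cccc(Cl)c2)CC1`

Read from left to right, both reactions drawn here are of one class: each is a Curtius rearrangement.

Only one thing differs between the two structures: the group on C2. In the methoxymethyl member it is a methylene carbon carrying a methoxy oxygen; in the 3-chlorophenyl member it is a benzene ring bonded directly to C2, with chlorine at the meta position. Note to self: in both members the group sits right on an atom that gains one bond and loses another, while the group's own atoms stay outside the reacting set.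

Each reactant is an acyl azide with a three-membered carbon ring. C2 is a ring atom, and it carries the changed group and the acyl carbon C8. C8 has its oxygen and a bond to N7, and the azide chain runs N7, N9, N3.

The bond changes are the same for both members. C2-N7 forms, C2-C8 breaks and N7-N9 breaks: C2 ends up on N7, and the N9 and N3 pair is gone from the molecule. C8-N7 rises to a double bond, and N9-N3 rises to a triple bond.

Products, both members: an isocyanate, with N7 bonded to C2 and C8 and with C8 still carrying its oxygen, plus dinitrogen from N9 and N3. The cyclopropane ring and the changed group come through untouched as drawn.

Every barrier below is an electronic energy at B3LYP-D3(BJ)/def2-SVP; the energies in both media rest on the geometries optimised in the gas phase; a gap is called only where it is larger than 1.0 kcal/mol; both members' barriers are counted from the reactant at its lowest located minimum.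

For the methoxymethyl member the barrier in the gas phase is 41.2 kcal/mol, for the 3-chlorophenyl member it is 38.3 kcal/mol: the 3-chlorophenyl member has the lower barrier, by 2.9 kcal/mol.

The methoxymethyl member's barrier stands at 39.9 kcal/mol and the 3-chlorophenyl member's at 37.8 kcal/mol in a conductor-like polarizable continuum model of toluene; between the two lies a gap of 2.1 kcal/mol, the 3-chlorophenyl member being the lower.

Set against the gas phase, the conductor-like model of toluene moves the methoxymethyl member's barrier by -1.3 kcal/mol and the 3-chlorophenyl member's by -0.5 kcal/mol: the gap (the 3-chlorophenyl member's barrier less the methoxymethyl member's) goes from -2.9 kcal/mol to -2.1 kcal/mol and so moves by 0.8 kcal/mol.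

Across 238 counted pairs of 183 reactions in this class, a gap moves by 0.1 kcal/mol in the median where a barrier moves by 0.8 kcal/mol (sizes alone), and by 0.3 kcal/mol or less in eight pairs of ten; taken over the 100 pairs whose gap is called in the gas phase: the same order in the conductor-like model of toluene in 91, the other order in none, too close to call in 9; the class's count takes in this pair too.

When a further pair of the class is taken up, the gap in the conductor-like model of toluene is estimated as the gap in the gas phase, plus or minus 0.3 kcal/mol in eight cases of ten; against a gap's 0.1 kcal/mol, a barrier's own median move is 0.8 kcal/mol: twice as much or more; these numbers leave aside how near the continuum model comes to the truth.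

Worked on this pair: a move of 0.8 kcal/mol, beyond the allowance of 0.3 kcal/mol; the 3-chlorophenyl member has the lower barrier in the gas phase and in the conductor-like model of toluene alike: the order holds.

How often such an estimate holds was counted on some computed cases of the class; for further cases it may hold less often.

Outside that comparison, on the same geometries, the more reliable ωB97M-V/def2-TZVP gives gas-phase barriers of 32.3 kcal/mol for the methoxymethyl member and 30.6 kcal/mol for the 3-chlorophenyl member. In toluene, by the same solvent shifts as above, they become 31.0 kcal/mol for the methoxymethyl member and 30.1 kcal/mol for the 3-chlorophenyl member, so there the two barriers are too close to rank.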